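What does the step `CC(=O)[C:9]#[N+:2][O-:3].N#CC[N:7]=[CH2:8]>>CC(=O)[C:9]1=[N:2][O:3][CH2:8][N:7]1CC#N` do to its bonds, how far is its barrier corrected, and what margin belongs to a further step of its class?

An acetyl group sits on C9, the carbon of the nitrile oxide `CC(=O)[C:9]#[N+:2][O-:3]`, whose N2 carries a formal positive charge and whose O3 carries a formal negative one. A cyanomethyl group sits on N7 of the imine `[CH2:8]=[N:7]CC#N`, and C8, the other end of its double bond, is a bare methylene end. The step drawn here, read from left to right, is a 1,3-dipolar cycloaddition of a nitrile oxide to an imine.

Two bonds form: C9-N7 joins the carbon of the nitrile oxide to the imine nitrogen, and O3-C8 joins its oxygen to the methylene carbon. C9-N2 drops from a triple to a double bond, and N7-C8 drops to a single bond. At the transition state the reacting atoms C9, N2, O3, C8 and N7 form a ring of five atoms. The product `CC(=O)[C:9]1=[N:2][O:3][CH2:8][N:7]1CC#N` holds both new bonds in its ring, N7 now bears three single bonds, and neither N2 nor O3 carries a formal charge.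

One level throughout, B3LYP-D3(BJ)/def2-SVP, gas phase, geometries and harmonic frequencies included; in this class two molecules meet at the saddle point; each barrier is taken from the separated molecules. Vibrations keep half a quantum each even at absolute zero: the zero-point energy; its change on the way to the saddle point goes into the barrier. For this step the calculation gives 3.1 kcal/mol in electronic energy and 3.9 kcal/mol with zero-point energy: its correction is +0.8 kcal/mol. The class is counted over 72 steps: their median correction is +0.8 kcal/mol, and four in five of them fall between +0.5 kcal/mol and +1.4 kcal/mol; the step told here lies inside that range. For a further step of the class: its electronic barrier plus 0.8 kcal/mol, margin 0.6 kcal/mol: enough in at least four of five counted steps. Checked on this step itself: 3.9 kcal/mol from the rule, 3.9 kcal/mol from the calculation, a distance of 0.0 kcal/mol, inside the margin.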